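The bonds to be made and broken stand in `CC(C)C[C:4](=[CH2:6])[CH2:9][S:5][C:2]#[N:8]>>CC(C)C[C:4]([CH2:6][N:8]=[C:2]=[S:5])=[CH2:9]`: N8-C6 forms and S5-C9 breaks. As drawn, from left to right, this step is a [3,3]-sigmatropic rearrangement of an allylic cyanate or thiocyanate to an isocyanate or isothiocyanate. The reactant, `[CH2:6]=[C:4]([CH2:9][S:5][C:2]#[N:8])CC(C)C`, is an allylic thiocyanate: S5 is bonded to the methylene carbon C9 and to C2, and C2 carries a triple bond to N8. C9 is attached to C4, and C4 holds a double bond to the methylene end C6. The third substituent on C4 is an isobutyl group, joined through its own methylene carbon. The product, `[CH2:9]=[C:4]([CH2:6][N:8]=[C:2]=[S:5])CC(C)C`, is an allylic isothiocyanate, with N8 bonded to C6 and the chain N8, C2, S5 joined by two double bonds. C2-S5 rises to a double bond, and N8-C2, triple in the reactant, is a double bond in the product. C9-C4 rises to a double bond, and C4-C6 drops to a single bond. C2 carries no hydrogen, and C6 and C9 carry two each. At the saddle point the reacting atoms form a ring of six atoms. Each barrier stands above the reactant at its lowest located minimum; every barrier here is an electronic energy at B3LYP-D3(BJ)/def2-SVP; the geometries are those optimised in the gas phase, and a solvent model enters by single-point energies on them. For this step a barrier of 19.9 kcal/mol in a conductor-like polarizable continuum model of acetonitrile stands beside one of 18.4 kcal/mol in the SMD (solvation model based on density) continuum model of acetonitrile: a change of -1.5 kcal/mol. Among the steps counted for the class, 384 in all, the median of the shifts is -0.7 kcal/mol, and -1.3 kcal/mol to -0.3 kcal/mol is the span of eight in ten; this step is one of the counted; it lies below that span. Should a further step of the class come up, take 0.7 kcal/mol off its barrier in the conductor-like model of acetonitrile to estimate the one in the SMD model of acetonitrile, the margin being 0.6 kcal/mol (so far does the span reach from its median); the margin tells how well the one model's barrier can stand in for the other's, nothing on either model's accuracy; at 0.6 kcal/mol the margin is over half of the median's 0.7 kcal/mol: the rule says which way the barrier shifts rather than how far. Worked through for this step, 19.9 kcal/mol less 0.7 kcal/mol equals 19.2 kcal/mol; the calculation in the SMD model of acetonitrile gives 18.4 kcal/mol; the gap, 0.8 kcal/mol, lies outside the margin; the barrier in the conductor-like model of acetonitrile, left as it is, lies 1.5 kcal/mol from the value computed in the SMD model of acetonitrile. On the same geometries the more reliable ωB97M-V/def2-TZVP puts this step's gas-phase barrier 8.3 kcal/mol higher than B3LYP-D3(BJ)/def2-SVP does.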